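The forecaster pictured a concerted group transfer on seeing these structures. Partner A is `C=[C:9](C)[N@@H+:3]([CH2-:4])CC`, which bears N3, C4 and C9, and partner B is `C=[CH2:1]`, which bears C1 and H1. In partner A, N3 carries the formal plus and C4 the formal minus, and C9 bears a methyl group and a terminal methylene. The products are neutral: a diene holding C9 and C1, and a secondary amine holding N3, C4 and H1. C4-H1 and C9-C1 form, and H1-C1 and N3-C9 break, all in the same step.

The forecaster reasoned that neutral products should give the step a strong downhill pull. Still, the forecaster argued that ethylene would offer no activating group and no acidic hydrogen. It reasoned that cleaving a strong carbon-nitrogen bond would cost a great deal. It thought C4 should be a good base, but that this help would be outweighed by making a carbon-carbon bond at an unactivated alkene. The forecaster concluded that the barrier should stand above those of ordinary pericyclic steps.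

For the geometry, it expected H1 roughly midway between C4 and C1, with C4-H1 still stretched. It expected N3-C9 to be clearly elongated and still unbroken. The forecaster reasoned that the diene would gain its full stabilisation only as that bond departed. The forecaster concluded that the exothermicity would be offset by the difficulty of the bond reorganisation, so the transition state should be central.

Now to the calculation. The convention for everything below: energies are given in electronic energy at ωB97M-V/def2-TZVP//B3LYP-D3(BJ)/def2-SVP in the gas phase, unless something else is named, and a barrier is counted from the separated molecules. Start with the whole step, which comes with a -67.7 kcal/mol reaction energy in electronic energy between the separate, relaxed molecules of the two sides at ωB97M-V/def2-TZVP//B3LYP-D3(BJ)/def2-SVP in the gas phase.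

Next, what the climb is made of. The 10.8 kcal/mol of electronic energy to distort partner A, the 48.9 kcal/mol of electronic energy to distort partner B and the electronic interaction energy of -36.4 kcal/mol between them add up to the barrier of 23.3 kcal/mol in electronic energy above the separated molecules at B3LYP-D3(BJ)/def2-SVP in the gas phase. Set side by side, the electronic distortion energy of partner A at B3LYP-D3(BJ)/def2-SVP in the gas phase, 10.8 kcal/mol, is smaller than that of partner B, 48.9 kcal/mol. For the orbitals of the pair, the gap from the HOMO of partner B to the LUMO of partner A at B3LYP-D3(BJ)/def2-SVP, 7.4 eV, is larger than the gap from the HOMO of partner A to the LUMO of partner B at B3LYP-D3(BJ)/def2-SVP, 3.9 eV. The figure to carry forward for the climb is a barrier in electronic energy above the separated molecules at ωB97M-V/def2-TZVP//B3LYP-D3(BJ)/def2-SVP in the gas phase that comes to 27.1 kcal/mol. The blind forecast of 35.0 kcal/mol for the barrier in electronic energy above the separated molecules at ωB97M-V/def2-TZVP//B3LYP-D3(BJ)/def2-SVP in the gas phase lies 7.9 kcal/mol over the calculated value.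

On to the geometry of the saddle point. The carbon receiving the hydrogen shows C4-H1 measuring 1.29 Å at the transition state. The forecast of 1.45 Å for C4-H1 is 0.16 Å longer than the calculated value. On the other side of the hydrogen stands H1-C1 measuring 1.57 Å.

For the bond to nitrogen, the path offers N3-C9 measuring 1.47 Å at the reactant end of the path and then N3-C9 measuring 1.50 Å at the transition state. The forecast of 1.90 Å for N3-C9 is 0.40 Å longer than the calculated value. The new carbon-carbon contact comes in with C9-C1 measuring 3.01 Å.

A note on terms for the rest: by bond order is meant the Wiberg bond order in the IAO basis, by charge the IAO charge, at B3LYP-D3(BJ)/def2-SVP. Charge between the partners comes next: partner A has given up 0.44 e of charge at the transition state, and partner B has taken up 0.44 e of charge at the transition state.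

The step passes through a saddle point with a single imaginary frequency of 948i cm-1. What moves in it? Of the stretching of the four forming and breaking bonds in the imaginary mode, H1-C1 makes up 57%, and of the stretching of the four forming and breaking bonds in the imaginary mode, C4-H1 makes up 43%. Of the stretching of the four forming and breaking bonds in the imaginary mode, C9-C1 makes up 0%, and of the stretching of the four forming and breaking bonds in the imaginary mode, N3-C9 makes up 0%.

How far has each bond come? C4-H1 has made 60% of its change in bond order at the transition state, and H1-C1 has made 61% of its change in bond order. C9-C1 has made 3% of its change in bond order, and N3-C9 has made 4% of its change in bond order. On average the four forming and breaking bonds stand at 32% of their change in bond order. As for where the saddle point sits on the path, the blind forecast that the transition state would be central does not hold: the saddle point is early.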